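Student: Which bonds have to be made and broken in `[cH:7]1[cH:4][cH:3][n:11][n:10][cH:2]1.C/[CH:8]=[CH:9]/C(F)(F)F>>C[C@H:8]1[C@@H:3]2[CH:4]=[CH:7][C@@H:2]([N:10]=[N:11]2)[C@@H:9]1C(F)(F)F`?

Tutor: Two bonds have to be made, C3-C8 and C2-C9. The step drawn here, read from left to right, is a Diels-Alder reaction of an azine with an alkene or allene. The left side holds two molecules. One is the azine, a six-membered ring of C2, C7, C4, C3, N11 and N10, with the two nitrogens as neighbours. The other is an open-chain alkene with its double bond between C8 and C9, drawn trans. No atom pair bonded on the left is parted on the right, so the changes beyond the new bonds are changes of bond order. C2 and C3 stand opposite each other in the azine ring, and each carries one hydrogen. C8 carries one hydrogen and the methyl group, and it bonds to C3. C9 carries one hydrogen and the trifluoromethyl group, and it bonds to C2. The right side is a single bicyclic molecule with C2 and C3 as its bridgeheads, joined by three two-atom bridges: N10-N11, C4-C7 and C8-C9. C8-C9 drops to a single bond. N11-N10 rises to a double bond, and C7-C4 rises to a double bond. C3-N11, N10-C2, C4-C3 and C7-C2 each drop to a single bond. The product as drawn has a defined configuration at each of C2, C3, C8 and C9. A single level serves throughout, B3LYP-D3(BJ)/def2-SVP in the gas phase, for geometries and harmonic frequencies too; in this class two molecules become one; a reaction energy here is the product side's energy less the reactant side's, taken between the separate, relaxed molecules of the two sides. In electronic energy the reaction energy is -9.8 kcal/mol, with zero-point energy -5.8 kcal/mol: this step's correction comes to +4.0 kcal/mol. Joining two molecules into one turns part of their free motion into vibrations; each vibration holds zero-point energy even at absolute zero, and the product side carries more of that energy. Over all 22,029 computed steps in which two molecules become one, whatever their class, none larger than 28 non-hydrogen atoms, the median correction is +4.5 kcal/mol, four in five from +3.4 kcal/mol to +5.6 kcal/mol; where no class is known, add 4.5 kcal/mol to the electronic reaction energy and keep a margin of 1.1 kcal/mol. That count is mostly of cycloadditions, though, and a whole class of any kind can lie outside its margin. Counting this class alone, 586 steps give a median correction of +4.1 kcal/mol, four in five between +3.6 kcal/mol and +4.6 kcal/mol; the step told here stands inside that range. The finer rule puts the reaction energy with zero-point energy of a further step of the class at its electronic reaction energy plus 4.1 kcal/mol, margin 0.5 kcal/mol, as far as that range reaches from the median; a margin here is on the correction alone, not on the reaction energy's own accuracy. On this step the coarser rule gives -5.3 kcal/mol against -5.8 kcal/mol computed: 0.5 kcal/mol apart, inside the coarser rule's margin of 1.1 kcal/mol. The class's rule yields -9.8 kcal/mol plus 4.1 kcal/mol, that is -5.7 kcal/mol, and leaves 0.1 kcal/mol to the computed -5.8 kcal/mol: inside the class's margin of 0.5 kcal/mol; here the class's rule comes nearer.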